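How high is the barrier of the step `CCCO[C:8](=[O:5])[N:4](C)[SiH3:1]>>CCCO/[C:8]([O:5][SiH3:1])=[N:4]\C`, and what does its transition state look like?

The forecaster thought of silicon straight away: it should tolerate a five-coordinate arrangement and could bind N4 and O5 at once. The forecaster reasoned that this should make the shift easier for a silyl group than for a carbon group. It argued that the partial rupture of a strong bond should still cost energy. The forecaster settled on one number for the barrier from these two considerations. It reasoned that the alkoxy group on C8 should make O5 more basic. It also reasoned that the methyl group on N4 should make that nitrogen a somewhat better donor. The forecaster concluded that reactant and product would lie close in energy. It inferred that the transition state should be central. Silicon should then stand between the two heteroatoms, with both partial bonds stretched past their equilibrium values. The forecaster thought that Si1-O5 would be a little shorter than Si1-N4 because oxygen is smaller.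

The drawing fixes the atoms in play. In the reactant, Si1 is bonded to N4, which also carries a methyl group and C8. C8 carries the propoxy group and a double bond to O5. In the product, Si1 is bonded to O5. Si1-N4 breaks and Si1-O5 forms, while C8-O5 drops to a single bond and N4-C8 rises to a double bond.

The step drawn here, read from left to right, is a 1,3-shift of a silyl group from nitrogen to oxygen. Along the path the bonds change in one stage.

Begin with the bond that breaks. The optimised reactant has Si1-N4 at 1.78 Å at the reactant end of the path. The saddle point has Si1-N4 at 2.02 Å at the transition state, and the forecast of 2.05 Å for Si1-N4 proved 0.03 Å too long, which counts as a hit. Turn now to the bond that forms, whose final length comes from the optimised product, with Si1-O5 at 1.72 Å at the product end of the path. The saddle point of the calculation holds Si1-O5 at 1.93 Å at the transition state. The forecast of 2.00 Å for Si1-O5 proved 0.07 Å too long, which counts as a hit.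

Lengths alone leave the electrons out of account. Bond orders are Wiberg bond orders in the IAO basis and charges are IAO charges, at B3LYP-D3(BJ)/def2-SVP. The two bonds to silicon carry Si1-O5 with a bond order of 0.45 at the transition state and Si1-N4 with a bond order of 0.45. Around the central carbon, the same structure has N4-C8 with a bond order of 1.47 and C8-O5 with a bond order of 1.23.

The charges come next, each atom taken at both points. Silicon has a charge of 0.76 e on Si1 at the reactant end of the path, against a charge of 0.80 e on Si1 at the transition state. The nitrogen has a charge of -0.45 e on N4 at the reactant end of the path, against a charge of -0.39 e on N4 at the transition state. The oxygen has a charge of -0.52 e on O5 at the reactant end of the path, against a charge of -0.56 e on O5 at the transition state.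

What remains of the geometry is the position of the saddle point along the path. Here Si1-O5 has made 61% of its change in bond order, and Si1-N4 has made 49% of its change in bond order. The two forming and breaking bonds have made 55% of their change in bond order on average. The blind forecast that the transition state would be central holds: the transition state is central.

Now the energies. Here the level is ωB97X-D/def2-SVP//B3LYP-D3(BJ)/def2-SVP in the gas phase, energies are told in electronic energy and a barrier is measured from the minimum at the reactant end of the path, save where something else is named. The step as a whole comes with a reaction energy that comes to 14.7 kcal/mol between the minima at the two ends of the path, in electronic energy at ωB97X-D/def2-SVP//B3LYP-D3(BJ)/def2-SVP in the gas phase. At this level the step is more uphill than the forecaster expected in placing reactant and product close in energy. At B3LYP-D3(BJ)/def2-SVP, in electronic energy, the SMD (solvation model based on density) continuum model of acetonitrile in place of the gas phase moves the barrier, counted from the minimum at the reactant end of the path, by 0.3 kcal/mol: the two values count as about the same. At B3LYP-D3(BJ)/def2-SVP, in electronic energy, the SMD (solvation model based on density) continuum model of toluene in place of the gas phase moves the barrier, counted from the minimum at the reactant end of the path, by 0.1 kcal/mol: the two values count as about the same. The height itself remains to be stated across the functionals: the barrier in electronic energy above the minimum at the reactant end of the path in the gas phase, always with the saddle point and the minima on both sides as optimised at B3LYP-D3(BJ)/def2-SVP, comes to 19.4 kcal/mol at B3LYP-D3(BJ)/def2-SVP, 21.2 kcal/mol at M06-2X/6-311+G(d,p), 16.5 kcal/mol at PBE0-D3(BJ)/def2-TZVP, 21.0 kcal/mol at ωB97X-D/6-311+G(d,p) and 19.3 kcal/mol at ωB97X-D/def2-SVP. The blind forecast of 24.0 kcal/mol for the barrier in electronic energy above the minimum at the reactant end of the path at ωB97X-D/def2-SVP//B3LYP-D3(BJ)/def2-SVP in the gas phase proved 4.7 kcal/mol too high.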